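The forecaster thought of one cyclic event on seeing `Fc1ccccc1[CH2:9][OH:7].FC[CH:3]=[O:6]>>Fc1ccccc1[CH:9]=[O:7].FC[CH2:3][OH:6]`. The step drawn here, read from left to right, is an uncatalysed transfer of two hydrogens from an alcohol to a carbonyl group. Partner A is `[OH:7][CH2:9]c1ccccc1F`, which bears H7, H9, O7 and C9, and partner B is `[O:6]=[CH:3]CF`, which bears C3 and O6.

Reading the drawing is simple enough. In partner A, C9 carries H9 and O7, O7 carries H7, and a ring carbon next to the one bearing C9 carries a fluorine. In partner B, C3 is doubly bonded to O6, and the carbon next to C3 carries a fluorine. Two bonds form, H9-C3 and H7-O6, and two break, H9-C9 and O7-H7. C9-O7 rises to a double bond and C3-O6 drops to a single bond.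

The forecaster pictured H9 moving as a hydride-like unit and H7 as a proton. C9, O7, H7, O6, C3 and H9 should form a ring in the transition state. The forecaster reasoned that the barrier should suffer from the absence of any metal or acid to polarise the carbonyl. It reasoned that C3 would be only weakly electrophilic and that O7 would have to give up H7 without a strong base. Two features of the structures should help. The fluoromethyl group should make the carbonyl more willing to accept H9. The ring on C9 should spread any positive character arising there. The forecaster judged that these effects would pull the barrier moderately below that of a plain alkyl exchange. Hydride transfer between two carbons in such a ring should be nearly symmetric in geometry. The forecaster expected H9-C9 to be a little shorter than H9-C3 at the transition state. The forecaster concluded that the transition state would be central.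

Now to the calculation, which locates a saddle point with a single imaginary frequency of 1425i cm-1, and the path runs in one stage. Start with the carbon side of the transfer. The product carries an H9-C3 distance of 1.11 Å at the product end of the path, and the saddle point has an H9-C3 distance of 1.33 Å at the transition state. The forecast of 1.43 Å for H9-C3 is 0.10 Å longer than the calculated value and counts as a hit. Partner A starts with an H9-C9 distance of 1.11 Å at the reactant end of the path, and the saddle point has an H9-C9 distance of 1.36 Å at the transition state. The forecast of 1.37 Å for H9-C9 is 0.01 Å longer than the calculated value and counts as a hit. Over on the oxygen side, the saddle point has an O7-H7 distance of 1.15 Å and an H7-O6 distance of 1.24 Å.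

Lengths alone leave open how far each bond has come, and a chemist wants a measure of that. Here bond orders are Wiberg bond orders in the IAO basis and charges are IAO charges, at B3LYP-D3(BJ)/def2-SVP. The carbon side of the saddle point shows H9-C3 with a bond order of 0.47 at the transition state and H9-C9 with a bond order of 0.45. H9-C3 has covered 50% of the way to its product bond order, and H9-C9 has covered 52% of the way to its product bond order. At the transition state, H9-C9 and H9-C3 are about equally far along. Turning to the oxygen side, H7-O6 has covered 44% of the way to its product bond order at the transition state, and O7-H7 has covered 43% of the way to its product bond order. H7-O6 and O7-H7 are about equally far along at the transition state. The two carbon-oxygen bonds appear with C9-O7 with a bond order of 1.28 at the transition state and C3-O6 with a bond order of 1.33. On average the four forming and breaking bonds stand at 47% of their change in bond order. The blind forecast that the transition state would be central holds: the saddle point is central.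

That leaves the energy of the step. The level is M06-2X/def2-TZVP//B3LYP-D3(BJ)/def2-SVP in the gas phase, the energies are given in enthalpy and a barrier is counted from the separated molecules, unless something else is named. For the whole exchange the calculation arrives at a reaction energy that comes to -5.4 kcal/mol in enthalpy between the separate, relaxed molecules of the two sides at M06-2X/def2-TZVP//B3LYP-D3(BJ)/def2-SVP in the gas phase. Each partner has to be bent into its saddle point shape, and that bill can be read separately. The electronic distortion energy of partner A at B3LYP-D3(BJ)/def2-SVP in the gas phase, 41.2 kcal/mol, is larger than that of partner B, 14.3 kcal/mol. The 41.2 kcal/mol of electronic energy to distort partner A, the 14.3 kcal/mol of electronic energy to distort partner B and the electronic interaction energy of -40.6 kcal/mol between them add up to the barrier of 14.9 kcal/mol in electronic energy above the separated molecules at B3LYP-D3(BJ)/def2-SVP in the gas phase.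

How high is the climb in enthalpy? The barrier in enthalpy above the separated molecules in the gas phase, always with the saddle point and the minima on both sides as optimised at B3LYP-D3(BJ)/def2-SVP, comes to 11.8 kcal/mol at B3LYP-D3(BJ)/def2-SVP, 17.2 kcal/mol at B3LYP-D3(BJ)/def2-TZVP, 22.1 kcal/mol at ωB97M-V/def2-TZVP, 21.0 kcal/mol at ωB97X-D/def2-TZVP and 20.7 kcal/mol at M06-2X/def2-TZVP. The blind forecast of 33.0 kcal/mol for the barrier in enthalpy above the separated molecules at M06-2X/def2-TZVP//B3LYP-D3(BJ)/def2-SVP in the gas phase lies 12.3 kcal/mol over the calculated value.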